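`C=C(COC(C)=O)/[CH:4]=[CH:2]\[CH:7]=[CH:1]/[CH3:8]`

How much does the barrier for carrying H8 from C8 over to C4 change when I change the level of theory?

H8-C4 has to form and H8-C8 has to break, so let us start there and look at the whole change as drawn: `C=C(COC(C)=O)/[CH:4]=[CH:2]\[CH:7]=[CH:1]/[CH3:8]>>C=C(COC(C)=O)[CH2:4]/[CH:2]=[CH:7]\[CH:1]=[CH2:8]`. Read the structures slowly. In the reactant, C8 is the carbon of a methyl group at one end of an unbroken chain of five carbons, C8, C1, C7, C2 and C4. Double bonds join C1 to C7 and C2 to C4, and a single bond joins C7 to C2. At the other end, C4 is attached to the alkene carbon that carries the methylene end and the side chain with the ester group. That branch stays as it is in the drawing. Once H8 has moved, C8 is a methylene end and C4 carries two hydrogens. C8-C1 rises to a double bond, and so does C7-C2. C1-C7 drops to a single bond, and C2-C4 does the same.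

As drawn, from left to right, this step is a [1,5]-sigmatropic hydrogen shift.

Now to your question. The saddle point and the minima on both sides were optimised at B3LYP-D3(BJ)/def2-SVP, in the gas phase, and every other level is a single point on those geometries. There are three other levels here. What does moving to each one do to the barrier? How high is the barrier then at each of them? And what happens to the energy between the two minima? For the numbers that follow, the level is B3LYP-D3(BJ)/def2-SVP in the gas phase, the energies are given in electronic energy and a barrier is counted from the reactant at its lowest located minimum, unless something else is named.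

Take the shifts one level at a time, beginning with B3LYP/def2-SVP: going from B3LYP-D3(BJ)/def2-SVP to B3LYP/def2-SVP//B3LYP-D3(BJ)/def2-SVP, in electronic energy in the gas phase, raises the barrier, counted from the reactant at its lowest located minimum, by 3.1 kcal/mol. Staying with the same basis set name, the next level is ωB97X-D/def2-SVP: going from B3LYP-D3(BJ)/def2-SVP to ωB97X-D/def2-SVP//B3LYP-D3(BJ)/def2-SVP, in electronic energy in the gas phase, moves the barrier, counted from the reactant at its lowest located minimum, by 0.3 kcal/mol: the two values count as about the same. The remaining level is ωB97X-D/6-311+G(d,p): going from B3LYP-D3(BJ)/def2-SVP to ωB97X-D/6-311+G(d,p)//B3LYP-D3(BJ)/def2-SVP, in electronic energy in the gas phase, raises the barrier, counted from the reactant at its lowest located minimum, by 1.4 kcal/mol.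

Now for the barriers themselves, in that order. Our starting point is a barrier of 37.5 kcal/mol in electronic energy above the reactant at its lowest located minimum at B3LYP-D3(BJ)/def2-SVP in the gas phase. The first single point gives a barrier of 40.6 kcal/mol in electronic energy above the reactant at its lowest located minimum at B3LYP/def2-SVP//B3LYP-D3(BJ)/def2-SVP in the gas phase. The second one gives a barrier of 37.8 kcal/mol in electronic energy above the reactant at its lowest located minimum at ωB97X-D/def2-SVP//B3LYP-D3(BJ)/def2-SVP in the gas phase. The third one gives a barrier of 38.9 kcal/mol in electronic energy above the reactant at its lowest located minimum at ωB97X-D/6-311+G(d,p)//B3LYP-D3(BJ)/def2-SVP in the gas phase.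

The two minima can be taken through the levels in the same way. The calculation starts from a 3.0 kcal/mol reaction energy in electronic energy between the reactant and the product, each at its lowest located minimum at B3LYP-D3(BJ)/def2-SVP in the gas phase. Next comes a 5.5 kcal/mol reaction energy in electronic energy between the reactant and the product, each at its lowest located minimum at B3LYP/def2-SVP//B3LYP-D3(BJ)/def2-SVP in the gas phase. After that stands a 1.4 kcal/mol reaction energy in electronic energy between the reactant and the product, each at its lowest located minimum at ωB97X-D/def2-SVP//B3LYP-D3(BJ)/def2-SVP in the gas phase. The series ends with a 0.7 kcal/mol reaction energy in electronic energy between the reactant and the product, each at its lowest located minimum at ωB97X-D/6-311+G(d,p)//B3LYP-D3(BJ)/def2-SVP in the gas phase.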